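At first sight the forecaster thought that the step asked for several things at once. Partner A is `[H]/[N:3]=[C:4](\N)[CH:7](C)[CH:6](C)C`, which bears N3, C4, C6 and C7, and partner B is `[NH3:8]`, which bears H8 and N8. C7-N8 forms, C4-C6 forms and N3-H8 forms, while C7-C6 breaks, N8-H8 breaks and C4-N3 drops to a single bond. The isopropyl group thus moves from C7 to C4, and the nitrogen of partner B takes its place on C7.

What should such a step cost? The forecaster judged C4 to be poor ground for a migrating alkyl group, since the lone pair of its amino nitrogen would already stabilise it. The forecaster argued that partner B would have no natural reason to attack C7. The forecaster assumed that the new carbon bearing two nitrogens would sacrifice conjugation. The forecaster concluded that pressing all of this into one saddle point should fix the height of the barrier.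

Where should the saddle lie? The forecaster reasoned that the product should lie uphill since it would give up its double bond, and that the saddle should therefore lie late. The forecaster expected C7-N8 to stand fairly advanced but still long. The forecaster expected N3-H8 to have gone further, since hydrogen should move readily.

How high is the climb? One convention comes first: unless something else is named, an energy here is an electronic energy at ωB97M-V/def2-TZVP on geometries from B3LYP-D3(BJ)/def2-SVP in the gas phase, and a barrier is counted from the separated molecules. In the calculation, with the saddle point and the minima on both sides kept as optimised at B3LYP-D3(BJ)/def2-SVP, the barrier in electronic energy above the separated molecules in the gas phase comes to 75.8 kcal/mol at B3LYP-D3(BJ)/def2-SVP, 84.8 kcal/mol at M06-2X/def2-TZVP and 85.8 kcal/mol at ωB97M-V/def2-TZVP. The blind forecast of 85.0 kcal/mol for the barrier in electronic energy above the separated molecules at ωB97M-V/def2-TZVP//B3LYP-D3(BJ)/def2-SVP in the gas phase came out 0.8 kcal/mol too low, which counts as a hit.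

What does the climb pay for? The electronic distortion energy of partner B at B3LYP-D3(BJ)/def2-SVP in the gas phase, 2.4 kcal/mol, is smaller than that of partner A, 95.5 kcal/mol. Next comes an electronic interaction energy of -22.0 kcal/mol between the two distorted partners at the transition state at B3LYP-D3(BJ)/def2-SVP in the gas phase. As for the frontier orbitals, the gap from the HOMO of partner A to the LUMO of partner B at B3LYP-D3(BJ)/def2-SVP, 7.8 eV, and the gap from the HOMO of partner B to the LUMO of partner A at B3LYP-D3(BJ)/def2-SVP, 7.8 eV, are about the same.

What happens at the nitrogen arriving on C7? The path closes with C7-N8 at 1.46 Å at the product end of the path, and the saddle point holds C7-N8 at 1.99 Å at the transition state. The forecast of 2.05 Å for C7-N8 came out 0.06 Å too long, which counts as a hit.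

And the hydrogen on its way to N3? The optimised product has N3-H8 at 1.02 Å at the product end of the path, and the saddle point has N3-H8 at 1.80 Å at the transition state. The forecast of 1.35 Å for N3-H8 came out 0.45 Å too short. On the side that H8 departs from, the path opens with N8-H8 at 1.03 Å at the reactant end of the path and the saddle point stands at N8-H8 at 1.06 Å at the transition state.

What of the migrating group? The path opens with C7-C6 at 1.56 Å at the reactant end of the path, and the saddle point holds C7-C6 at 2.42 Å at the transition state beside C4-C6 at 2.11 Å.

Where does the charge go? The bond orders are of Wiberg's kind, in the IAO basis and the charges are IAO charges, at B3LYP-D3(BJ)/def2-SVP. Partner B has given up 0.24 e of charge at the transition state, and partner A has taken up 0.24 e of charge at the transition state. On N8 the calculation has a charge of -0.72 e on N8 at the reactant end of the path and a charge of -0.54 e on N8 at the transition state.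

How far has each bond come at the saddle point? The path runs in one stage. Among the bonds between heavy atoms, C7-C6 has covered 76% of the way to its product bond order at the transition state, and C7-N8 has covered 43% of the way to its product bond order. For the two bonds to H8, N3-H8 has covered 9% of the way to its product bond order, and N8-H8 has covered 12% of the way to its product bond order. On average the several forming and breaking bonds stand at 36% of their change in bond order. The blind forecast that the transition state would be late does not hold: this is an early transition state.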